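Let us begin with what the structures show before any energy goes up. On the board we have `C=CC[N+:6](=[CH2:1])[O-:3].COC[C:5]#[CH:7]>>C=CC[N:6]1[CH2:1][CH:7]=[C:5](COC)[O:3]1`. One molecule is the nitrone `C=CC[N+:6](=[CH2:1])[O-:3]`: the methylene end C1 is double-bonded to N6, O3 sits on N6 with the formal negative charge, and N6 also carries an allyl group. The other is a terminal alkyne: C7 bears a hydrogen and C5 bears the group we care about. Two bonds form, C1-C7 and O3-C5, so a ring of five atoms closes, made of N6, C1, C7, C5 and O3. As drawn, C1-N6 drops to a single bond, and the triple bond C7-C5 ends as a double bond in the ring.

Now the one change. In the methoxymethyl member, C5 carries a methoxymethyl group, as in `[CH:7]#[C:5]COC`. In the methyl member, C5 carries a methyl group, as in `[CH:7]#[C:5]C`. Everything else on the board stays as it is. The group stands directly on an atom that gains a bond, and its neighbour C7 gains a bond too. In the methoxymethyl group, the ether oxygen stands one carbon removed from C5.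

What should that do? The forecaster thought that a methyl group would donate weakly and raise the occupied orbital of the alkyne. The forecaster reasoned that this would suit the nitrone poorly. The forecaster argued that the ether oxygen would withdraw inductively and lower both frontier orbitals of the alkyne. The forecaster reasoned that C7 would then be a better acceptor toward C1. The forecaster expected the methoxymethyl member to have the lower barrier. It expected a gap damped by the one saturated carbon in between. It guessed a definite figure for that gap.

Barriers are counted from the separated molecules; unless something else is named they are given in electronic energy, in the gas phase, at ωB97M-V/def2-TZVP//B3LYP-D3(BJ)/def2-SVP. On the ordering of the two members, the blind forecast that the methoxymethyl member would have the lower barrier holds: the barrier in electronic energy above the separated molecules at ωB97M-V/def2-TZVP//B3LYP-D3(BJ)/def2-SVP in the gas phase for the methoxymethyl member, 10.8 kcal/mol, is lower than that for the methyl member, 12.3 kcal/mol. The blind forecast of 1.5 kcal/mol for the gap by which the methoxymethyl member would lie below the other, both barriers taken in electronic energy above the separated molecules at ωB97M-V/def2-TZVP//B3LYP-D3(BJ)/def2-SVP in the gas phase, came out exactly right, which counts as a hit. For the one change on the board, the barrier in electronic energy above the separated molecules at ωB97M-V/def2-TZVP//B3LYP-D3(BJ)/def2-SVP in the gas phase of the methoxymethyl member lies 1.5 kcal/mol below that of the methyl member.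

Next we look at each member's transition state. The charges are IAO charges and the bond orders are of Wiberg's kind, in the IAO basis, at B3LYP-D3(BJ)/def2-SVP. We ask about O3-C5, the new bond at the carbon that carries the group, and then about C1-C7 at its neighbour. The two members are about the same in the share of its change in bond order that C1-C7 has made, the share of its change in bond order that O3-C5 has made, the charge on C1 and the charge on O3, all at the transition state. On the position along the path, the transition state is early in both members.

What differs sits on the two alkyne carbons. At C5, the charge on C5 at the transition state of the methyl member, 0.03 e, is more positive than that at the transition state of the methoxymethyl member, 0.00 e. At C7, the charge on C7 at the transition state of the methoxymethyl member, -0.26 e, is more positive than that at the transition state of the methyl member, -0.29 e.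

Now the end of the step, the rings as drawn: `C=CCN1CC=C(COC)O1` and `C=CCN1CC=C(C)O1`. For these two products, the reaction energy in electronic energy between the separate, relaxed molecules of the two sides at ωB97M-V/def2-TZVP//B3LYP-D3(BJ)/def2-SVP in the gas phase for the methyl member, -52.6 kcal/mol, and that for the methoxymethyl member, -53.4 kcal/mol, are about the same.

We finish with one more pair of barriers: the barrier in electronic energy above the separated molecules at B3LYP-D3(BJ)/def2-SVP in the gas phase for the methoxymethyl member, 5.7 kcal/mol, is lower than that for the methyl member, 7.7 kcal/mol.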